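The forecaster thought first of the double bond set inside a three-membered ring. The step under discussion is `Fc1c(F)c(F)c([N:4]=[N+:9]=[N-:3])c(F)c1F.C[C:6]1=[CH:7]C1>>C[C@:6]12C[C@H:7]1[N:3]=[N:9][N:4]2c1c(F)c(F)c(F)c(F)c1F`. The step drawn here, read from left to right, is a 1,3-dipolar cycloaddition of an azide to an alkene. Partner A is `[N-:3]=[N+:9]=[N:4]c1c(F)c(F)c(F)c(F)c1F`, which bears N3, N4 and N9, and partner B is `C[C:6]1=[CH:7]C1`, which bears C6 and C7. The azide is a chain of three nitrogens: N4 carries the pentafluorophenyl ring, N9 stands in the middle and N3 is the terminal atom. In the other molecule C6 carries the methyl group, C7 carries a hydrogen, and a methylene group closes the small ring. Two bonds form, N4-C6 and N3-C7, and the drawn product has a five-membered ring fused to the three-membered one, in which C6-C7 drops to a single bond, as does N4-N9 in the new ring.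

The forecaster reasoned that the small ring would release stored energy as C6 and C7 pyramidalised toward the product. That release was expected to lower the barrier strongly compared with an ordinary alkene. The transition state should then come early on the path, with long forming bonds. The forecaster argued that the pentafluorophenyl group would pull electrons from the azide and lower its empty orbital. The forecaster pictured the methyl-substituted alkene as electron-rich, and it reasoned that this pairing would trim the barrier further.

The forecaster judged that the two forming bonds would differ in their advance. It mistook N3 for the more nucleophilic end, which in an azide is the substituted nitrogen, here N4, and reasoned that N3 would attack C7, the less substituted carbon. That bond should therefore be the shorter one at the transition state. It thought that C6 would stabilise partial positive character better. N4-C6 should therefore be the longer one, and both bonds should stay long next to final single bonds.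

Now the calculation. It locates a saddle point with a single imaginary frequency of 350i cm-1, and along the path the bonds change in one stage. Energies come next, and unless something else is named, barriers are counted from the separated molecules and given in electronic energy, in the gas phase, at B3LYP-D3(BJ)/def2-TZVP//B3LYP-D3(BJ)/def2-SVP. The ascent to that saddle point amounts to a barrier of 10.2 kcal/mol above the separated molecules, in electronic energy at B3LYP-D3(BJ)/def2-TZVP//B3LYP-D3(BJ)/def2-SVP in the gas phase. The blind forecast of 9.0 kcal/mol for the barrier in electronic energy above the separated molecules at B3LYP-D3(BJ)/def2-TZVP//B3LYP-D3(BJ)/def2-SVP in the gas phase proved 1.2 kcal/mol too low, which counts as a hit. The whole step comes with a -45.7 kcal/mol reaction energy between the separate, relaxed molecules of the two sides, in electronic energy at B3LYP-D3(BJ)/def2-TZVP//B3LYP-D3(BJ)/def2-SVP in the gas phase.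

Turning to the geometry, the optimised structure has an N4-C6 distance of 2.34 Å at the transition state. The forecast of 2.35 Å for N4-C6 proved 0.01 Å too long, which counts as a hit. The same structure shows an N3-C7 distance of 2.18 Å. The forecast of 2.15 Å for N3-C7 proved 0.03 Å too short, which counts as a hit. The path ends with an N4-C6 distance of 1.45 Å at the product end of the path and an N3-C7 distance of 1.44 Å.

Bonding at the saddle point can be described as well, and charges are IAO charges and bond orders are Wiberg bond orders in the IAO basis, at B3LYP-D3(BJ)/def2-SVP. The two forming bonds carry an N4-C6 bond order of 0.20 at the transition state and an N3-C7 bond order of 0.29. Among the bonds already present stand an N4-N9 bond order of 1.38, an N3-N9 bond order of 2.15 and a C6-C7 bond order of 1.58. Turning to the motion across the saddle point, N4-C6 makes up 29% of the stretching of the two forming bonds in the imaginary mode, and N3-C7 makes up 71% of the stretching of the two forming bonds in the imaginary mode. Over the whole path, N4-C6 has made 20% of its change in bond order at the transition state, and N3-C7 has made 28% of its change in bond order. On average the two forming bonds stand at 24% of their change in bond order, with a synchronicity of 0.84 at the transition state. As to where the saddle point stands on the path, the blind forecast that the transition state would be early holds: the transition state is early. With the geometries unchanged, a better level, ωB97M-V/def2-TZVP, gives this step a reaction energy of -55.7 kcal/mol.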